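I begin with what the forecaster could see. It had the structures, the bonds that change, the level and the medium. It had no number from the calculation. I look at the same drawing: `C=[C:1]=[C:7](O)[CH:4]=O>>C=[CH:1][C:7](O)=[C:4]=O`.

I read the left side first. C4 carries the carbonyl oxygen and H4. C7 carries the hydroxyl group and stands between C4 and C1. C1 is the central carbon of an allene, with a methylene end on its far side. Now the right side. The former H4 sits on C1, and C4 has become the central carbon of a ketene. I commit to this reading: C4-H4 breaks and C1-H4 forms. C7-C4 rises to a double bond, and C7-C1 drops to a single bond. The methylene end and the hydroxyl oxygen appear in no changing bond. H4 travels from C4 to C1, with C7 as the pivot. At the transition state the reacting atoms C4, C7, C1 and H4 form a ring of four atoms.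

Next comes the forecaster's reasoning. The forecaster reasoned that a hydrogen shifting through this ring would suffer poor orbital overlap. It expected a tight ring, with the hydrogen reaching for two carbons at once. The forecaster judged this step to belong among the forbidden four-center hydrogen shifts, and it expected a barrier in their range. The forecaster reasoned that the hydroxyl group and the carbonyl oxygen would change that barrier only modestly. The forecaster argued that the step would be close to thermoneutral, with an allene and an aldehyde traded for an alkene and a hydroxy ketene. It concluded that the transition state should sit near the middle of the path. It pictured a bridging hydrogen with both carbon-hydrogen distances stretched. It expected the forming bond to C1 to be slightly longer than the breaking bond to C4.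

I turn to the calculation, and I need its terms for energy. Energies are given in electronic energy at ωB97M-V/def2-TZVP//B3LYP-D3(BJ)/def2-SVP in the gas phase, unless something else is named, and a barrier is counted from the minimum at the reactant end of the path. I look at the path as a whole. The path has a single stage. For the height of the climb, the calculation gives a 54.4 kcal/mol barrier in electronic energy above the minimum at the reactant end of the path at ωB97M-V/def2-TZVP//B3LYP-D3(BJ)/def2-SVP in the gas phase. The blind forecast of 75.0 kcal/mol for the barrier in electronic energy above the minimum at the reactant end of the path at ωB97M-V/def2-TZVP//B3LYP-D3(BJ)/def2-SVP in the gas phase lies 20.6 kcal/mol over the calculated value. Then I take the energy of the whole step, and the computed value is a -5.5 kcal/mol reaction energy in electronic energy between the minima at the two ends of the path at ωB97M-V/def2-TZVP//B3LYP-D3(BJ)/def2-SVP in the gas phase. At this level and between these minima, the step runs further downhill than the forecaster's guess of close to thermoneutral.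

Now the hydrogen and its two carbons. For scale I take the two intact bonds, a C4-H4 distance of 1.12 Å at the reactant end of the path and a C1-H4 distance of 1.10 Å at the product end of the path. For the forming bond the optimised structure has a C1-H4 distance of 1.43 Å at the transition state. The forecast of 1.47 Å for C1-H4 is 0.04 Å longer than the calculated value and counts as a hit. The breaking bond stands at a C4-H4 distance of 1.43 Å. The forecast of 1.40 Å for C4-H4 is 0.03 Å shorter than the calculated value and counts as a hit. Side by side, C1-H4 at the transition state, 1.43 Å, and C4-H4, 1.43 Å, are about the same.

I want the electrons as well as the distances. Charges are IAO charges and bond orders are Wiberg bond orders in the IAO basis, at B3LYP-D3(BJ)/def2-SVP. On the two bonds to hydrogen I find a C1-H4 bond order of 0.42 at the transition state and a C4-H4 bond order of 0.42. In the carbon frame there is a C7-C4 bond order of 1.21 and a C7-C1 bond order of 1.42.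

I check the moving atom next, and the calculation shows H4 with a charge of 0.09 e at the reactant end of the path and H4 with a charge of 0.09 e at the transition state. The carbon that gives it up appears as C4 with a charge of 0.24 e at the reactant end of the path and C4 with a charge of 0.28 e at the transition state. The carbon that receives it appears as C1 with a charge of -0.05 e at the reactant end of the path and C1 with a charge of -0.03 e at the transition state.

One question remains: how far has each bond come? C1-H4 has made 45% of its change in bond order. C4-H4 has made 54% of its change in bond order. On average the two forming and breaking bonds stand at 49% of their change in bond order. The blind forecast that the transition state would be central holds: the saddle point is central.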